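Which bonds change in `c1cncc(C/[C:1](=[O+:9]/[O-:8])[CH2:3]c2cccnc2)c1>>c1cncc(C/[C:1]([O:9][OH:8])=[CH:3]/c2cccnc2)c1`, and what margin do I keep on a further step of the same class?

Start with what has to be made and broken: H3-O8 forms and H3-C3 breaks. As drawn, from left to right, this step is a 1,4-shift of a hydrogen from the syn alkyl group of a carbonyl oxide to its end oxygen.

Now read the left side atom by atom. The reactant `[O-:8][O+:9]=[C:1](Cc1cccnc1)[CH2:3]c1cccnc1` is a carbonyl oxide. C1 is double-bonded to O9, O9 bears a formal positive charge, and O9 is bonded to O8, the end oxygen, which bears a formal negative charge. C1 has two carbon neighbours. Both are methylene carbons, and each bears a pyridine ring attached meta to the ring nitrogen. The two groups are alike as drawn, and the labels pick out C3 as the one that holds H3 beside its second hydrogen.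

Turn to the right side. The product `[OH:8][O:9]/[C:1](=[CH:3]\c1cccnc1)Cc1cccnc1` is a vinyl hydroperoxide, and its drawing shows no formal charge on any atom. H3 passes from C3 to O8, which makes O8 a hydroxyl oxygen bonded to O9. C1-O9 drops to a single bond, and C3-C1 rises to a double bond. C3 now bears one hydrogen and its pyridine ring, and C1 bears O9, C3 and the second methylene group.

All energies are electronic energies in the gas phase; only the level of the energy changes: the geometries are those of B3LYP-D3(BJ)/def2-SVP; reaction energies are differences between the reactant and the product, each at its lowest located minimum. For this step the calculation gives a reaction energy of -22.1 kcal/mol at M06-2X/def2-TZVP and of -19.6 kcal/mol at ωB97M-V/def2-TZVP, a shift of +2.5 kcal/mol. Over 62 counted steps of this class, the median shift is +1.7 kcal/mol, with eight of ten between +1.3 kcal/mol and +2.2 kcal/mol; this step, one of those counted, lies over that span. With a further step of this class in hand, add 1.7 kcal/mol to its reaction energy at M06-2X/def2-TZVP to estimate the one at ωB97M-V/def2-TZVP, with a margin of 0.5 kcal/mol, that span's farthest reach from its median; it is the shift's spread that the margin measures: how near either level comes to the true value is another matter. Worked on this step, -22.1 kcal/mol plus 1.7 kcal/mol makes -20.4 kcal/mol; at ωB97M-V/def2-TZVP the calculation gives -19.6 kcal/mol; 0.8 kcal/mol apart, outside the margin.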